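How does boron get from one oxygen to the other here, and what does the step cost?

Start with the ring of atoms in which the bonds change, and read it off the drawing: `C[B:4](C)[O:3][CH:2]=[CH2:6].C[C@H](Cl)[CH:8]=[O:7]>>C[C@H](Cl)[C@@H:8]([CH2:6][CH:2]=[O:3])[O:7][B:4](C)C`. Follow the labels round: C6, C2, O3, B4, O7, C8, and back to C6, six atoms in all.

As drawn, from left to right, this step is an aldol addition of a boron enolate to an aldehyde over a ring of six in which boron passes from the enolate's oxygen to the aldehyde's.

Partner A is `[CH2:6]=[CH:2][O:3][B:4](C)C`, which bears C2, O3, B4 and C6, and partner B is `C[C@H](Cl)[CH:8]=[O:7]`, which bears O7 and C8.

Two bonds form, C6-C8 and B4-O7, and one breaks, O3-B4. Around the ring, C2-O3 rises to a double bond, while C6-C2 and O7-C8 each drop to a single bond. Look at the groups too: two methyl groups sit on B4, C6 is a methylene end, and the carbon next to C8 carries a chlorine atom and a methyl group.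

How long are the three changing bonds at the saddle point? The calculation finds a chair there, with 2.44 Å for C6-C8 and 1.63 Å for B4-O7 and 1.50 Å for O3-B4 at the transition state. The ends of the path give the scale: O3-B4 at 1.38 Å at the reactant end of the path, B4-O7 at 1.37 Å at the product end of the path and C6-C8 at 1.52 Å.

Next comes the progress of each bond; the bond orders are of Wiberg's kind, in the IAO basis and the charges are IAO charges, at B3LYP-D3(BJ)/def2-SVP. Does the new boron-oxygen bond run ahead of the other two? At the transition state, B4-O7 is further along than C6-C8, and B4-O7 is further along than O3-B4 at the transition state. Where, then, does the saddle point lie on the path? On average the three forming and breaking bonds stand at 33% of their change in bond order at the transition state, and the transition state is early.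

Which partner gives electrons? Partner B has given up 0.15 e of charge at the transition state, and partner A has taken up 0.15 e of charge at the transition state.

Now for the energies: the level is ωB97X-D/def2-TZVP//B3LYP-D3(BJ)/def2-SVP in the gas phase, the energies are given in electronic energy and a barrier is counted from the complex of the two partners, unless something else is named. What does it cost to bend each partner into shape? The electronic distortion energy of partner B at B3LYP-D3(BJ)/def2-SVP in the gas phase, 5.5 kcal/mol, is smaller than that of partner A, 30.0 kcal/mol. Against that cost stands an electronic interaction energy of -36.4 kcal/mol between the two distorted partners at the transition state at B3LYP-D3(BJ)/def2-SVP in the gas phase.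

How high is the climb, then? The calculation gives a 9.1 kcal/mol barrier in electronic energy above the complex of the two partners at ωB97X-D/def2-TZVP//B3LYP-D3(BJ)/def2-SVP in the gas phase. And where does the step end? It closes with a reaction energy that comes to -25.3 kcal/mol in electronic energy between the minima at the two ends of the path at ωB97X-D/def2-TZVP//B3LYP-D3(BJ)/def2-SVP in the gas phase.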